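I look at the two reactants, `C[C:5](C)=[CH2:7]` and `O[C:2]1([OH:3])N[CH2:4]1`, and at the product, `C[C:5](C)([CH3:7])[CH2:4]N[C:2](O)=[O:3]`. The forecaster thought of a hydrogen shifted inside a cycle of reacting atoms. I note what the drawings demand. H3-C7 forms and C4-C5 forms. O3-H3 breaks and C2-C4 breaks. C2-O3 rises to a double bond. C5-C7 drops to a single bond. The three-membered ring of the second reactant is gone in the product.

Now the barrier, as the forecaster saw it. The forecaster reasoned that a carbon-carbon single bond has to be given up and that C4 has to bond to the alkene carbon that carries both methyl groups. It thought that a plain alkene would be a poor base and that a hydroxyl group would be a weak acid. The hydrogen transfer should therefore be costly, in the forecaster's view. The forecaster judged that these costs would set the height of the barrier.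

Next the position of H3. The forecaster expected much energy to be released and argued that this would speak for an early transition state. It reasoned that H3 would nonetheless have to be well shifted toward C7 to activate the alkene for C4. The forecaster pictured H3 roughly between O3 and C7, with O3-H3 stretched. As a whole, the forecaster expected an early transition state.

I commit to that and turn to the calculation.

The RGD1 data set gives the saddle point and the energies: electronic energies at B3LYP-D3/TZVP in the gas phase, each side as the set optimised it, each molecule on its own. Ours, on the set's geometries, are the bond orders (Wiberg, IAO basis) and the IAO charges, at B3LYP-D3(BJ)/def2-SVP. The set assigned the saddle point to this reaction with a trained classifier, and it reports no path followed from it at a DFT level.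

I take the geometry of the six-atom ring of reacting atoms. The optimised saddle point has an H3-C7 distance of 1.20 Å at the transition state. On that distance, the forecast of 1.38 Å for H3-C7 came out 0.18 Å too long. The other bond to H3 comes next, and here I find an O3-H3 distance of 1.47 Å. The forecast of 1.25 Å for O3-H3 came out 0.22 Å too short. The two carbon-carbon contacts complete the ring, with a C4-C5 distance of 2.57 Å and a C2-C4 distance of 1.70 Å.

Now the energies. The climb comes out as a 36.7 kcal/mol barrier above the separate reactants. For this height, the blind forecast of 38.0 kcal/mol for the barrier came out 1.3 kcal/mol too high, which counts as a hit. The balance between the two sides is a reaction energy of -72.5 kcal/mol. The way back faces a 109.3 kcal/mol reverse barrier above the product.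

How far has each bond come? For the two bonds to H3: H3-C7 stands at 66% of its change in bond order at the transition state, and O3-H3 stands at 72% of its change in bond order. For the two carbon-carbon bonds: C4-C5 stands at 26% of its change in bond order, and C2-C4 stands at 35% of its change in bond order. I set one forming bond beside the other: H3-C7 is further along than C4-C5 at the transition state. The same for the breaking pair: at the transition state, O3-H3 is further along than C2-C4. On average the four forming and breaking bonds stand at 50% of their change in bond order at the transition state. Where the saddle point stands between the two sides is the remaining question: the blind forecast that the transition state would be early does not hold: this is a central transition state.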